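A: Take `C[C@@H:2]1[N:4]=[N:9][CH2:6][CH:7]=[C:5]1Oc1ccccc1>>C/[CH:2]=[C:5](/Oc1ccccc1)[CH:7]=[CH2:6].[N:4]#[N:9]`: C2-N4 and C6-N9 are the two bonds that have to break, and no pair of atoms unbonded in the reactant has to be joined.

B: So nothing is made at all?

A: Bond order is made. C2-C5 rises to a double bond, C7-C6 rises to a double bond and N9-N4 rises to a triple bond, while C5-C7 drops to a single bond.

B: Start me on the reactant. What is `C[C@@H]1N=NCC=C1Oc1ccccc1` as drawn?

A: A six-membered ring, running C2, N4, N9, C6, C7, C5 and back to C2, with a double bond between N4 and N9 and another between C7 and C5.

B: Where are the substituents?

A: C2 carries a methyl group and one hydrogen and is the stereocentre. C5 carries the phenoxy group through its oxygen. C6 is a methylene carbon and C7 has one hydrogen.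

B: And what comes out of the ring?

A: Cutting C2-N4 and C6-N9 opens it into two fragments. The two nitrogens leave as `N#N`, and the four ring carbons remain as the diene `C=C/C(=C\C)Oc1ccccc1`.

B: Where do the substituents end up in the diene?

A: C2 is a terminal carbon with its methyl group, C6 is the other terminal carbon, now a methylene end, and C5 is an inner carbon with the phenoxy group. The phenyl ring has no bond on the list of changes.

B: Do the structures tell in what order the two carbon-nitrogen bonds go?

A: They give the two end points of the step alone.

B: Then how high is the pass?

A: No structure was relaxed in a solvent: each number there rests on single points at the gas-phase geometries and is set against the gas phase; energies are electronic, at B3LYP-D3(BJ)/def2-SVP, the barrier counted from the minimum at the reactant end of the path; 0.5 kcal/mol or less counts as about the same. The calculation finds a barrier of 11.1 kcal/mol in the gas phase.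

B: In the conductor-like model acetonitrile raises the barrier by 1.7 kcal/mol and toluene raises it by 0.9 kcal/mol.

A: In SMD acetonitrile raises the barrier by 2.4 kcal/mol and toluene raises it by 1.3 kcal/mol.

B: The two continuum models part most for acetonitrile: SMD gives a barrier 0.7 kcal/mol higher than the conductor-like model.

A: Charges are IAO charges. The labelled atoms are the four ring carbons C2, C5, C7 and C6 and the two ring nitrogens N4 and N9, and the bonds that change at them are C2-N4, C6-N9, C2-C5, C7-C6, N9-N4 and C5-C7. At the transition state the labelled atoms bear about as much charge, signs aside, as at the reactant end of the path.

B: Of every 100 steps computed alike whose labelled atoms bear about as much charge, signs aside, at the transition state, acetonitrile in the conductor-like model lowers the barrier in 51, leaves it about the same in 33 and raises it in 16: this step is one of the 16 with the higher barrier; in SMD acetonitrile raises this step's barrier.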